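Start with what can be seen on the page. The forecaster could see the two structures, the bonds that change, the level, the medium and what was asked. It could see no number of the calculation. You have the same view of the step: `COC(=O)C[N+:8](=[CH2:7])[O-:2].C/[CH:1]=[CH:6]\C(F)(F)F>>COC(=O)C[N:8]1[CH2:7][C@H:1](C)[C@H:6](C(F)(F)F)[O:2]1`. As drawn, from left to right, this step is a 1,3-dipolar cycloaddition of a nitrone to an alkene. Partner A is `[CH2:7]=[N+:8]([O-:2])CC(=O)OC`, which bears O2, C7 and N8, and partner B is `C/[CH:1]=[CH:6]\C(F)(F)F`, which bears C1 and C6.

Read the drawing with me. N8 stands between C7 and O2, and it carries a methylene group joined to the ester group. On the alkene, C1 bears the methyl group and C6 bears the trifluoromethyl group. Two bonds form, C7-C1 and O2-C6, so a ring of five atoms closes that holds N8.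

What could be reasoned from that alone? The forecaster reasoned that the ester group would withdraw only mildly from the nitrone. It thought that the trifluoromethyl group would make the alkene a better acceptor for C7. The forecaster judged the alkene only modestly activated and the nitrone unstrained. From these it expected a free-energy barrier raised above the electronic barrier by the entropy cost of joining two molecules.

What should the two new bonds look like at the saddle point? The forecaster mistook C7 for the nucleophilic end of the dipole, which in a nitrone is the oxygen, and reasoned that C6 would resist close approach of O2. It expected C7-C1 to be the shorter distance at the transition state and O2-C6 the longer.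

How far along should the whole event be? The forecaster reasoned that bonding would be partial because the alkene was only modestly activated. It expected a geometry closer to the separated molecules than to the product. It concluded that the transition state would be early.

Now for the calculation, taking the items in the forecaster's order. Here the level is B3LYP-D3(BJ)/def2-TZVP//B3LYP-D3(BJ)/def2-SVP in the gas phase, energies are told in free energy (harmonic, 1 M) and a barrier is measured from the separated molecules, save where something else is named. What kind of path do you get? The path has a single stage, and the saddle point on it has a single imaginary frequency of 379i cm-1.

How high is the climb? Begin with what goes into it in electronic energy: the 14.9 kcal/mol of electronic energy to distort partner A, the 8.9 kcal/mol of electronic energy to distort partner B and the electronic interaction energy of -19.9 kcal/mol between them add up to the barrier of 3.9 kcal/mol in electronic energy above the separated molecules at B3LYP-D3(BJ)/def2-SVP in the gas phase. Now turn to free energy. With the saddle point and the minima on both sides kept as optimised at B3LYP-D3(BJ)/def2-SVP, the barrier in free energy (harmonic, 1 M) above the separated molecules in the gas phase comes to 17.6 kcal/mol at B3LYP-D3(BJ)/def2-SVP, 26.7 kcal/mol at B3LYP/6-31G(d), 19.4 kcal/mol at M06-2X/6-31G(d), 26.6 kcal/mol at ωB97X-D/def2-TZVP and 24.4 kcal/mol at B3LYP-D3(BJ)/def2-TZVP. The blind forecast of 25.5 kcal/mol for the barrier in free energy (harmonic, 1 M) above the separated molecules at B3LYP-D3(BJ)/def2-TZVP//B3LYP-D3(BJ)/def2-SVP in the gas phase turned out 1.1 kcal/mol too high, which counts as a hit. Across the whole step, the calculation has a -9.5 kcal/mol reaction energy at B3LYP-D3(BJ)/def2-TZVP//B3LYP-D3(BJ)/def2-SVP in the gas phase, in free energy (harmonic, 1 M), between the separate, relaxed molecules of the two sides.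

Next, the geometry of the saddle point. Start with the carbon-carbon bond: the optimised structure has C7-C1 measuring 2.13 Å at the transition state. The forecast of 2.15 Å for C7-C1 turned out 0.02 Å too long, which counts as a hit. Then the carbon-oxygen bond, where the same structure has O2-C6 measuring 2.16 Å. The forecast of 2.35 Å for O2-C6 turned out 0.19 Å too long. For scale, the path ends with C7-C1 measuring 1.54 Å at the product end of the path and O2-C6 measuring 1.42 Å.

What do the frontier orbitals of the two partners look like? The calculation places the HOMO of partner A at -6.3 eV at B3LYP-D3(BJ)/def2-SVP and the LUMO of partner B at -0.7 eV at B3LYP-D3(BJ)/def2-SVP. Across the pair, the gap from the HOMO of partner B to the LUMO of partner A at B3LYP-D3(BJ)/def2-SVP, 6.9 eV, is larger than the gap from the HOMO of partner A to the LUMO of partner B at B3LYP-D3(BJ)/def2-SVP, 5.6 eV.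

One convention before the last question: charges are IAO charges and bond orders are Wiberg bond orders in the IAO basis, at B3LYP-D3(BJ)/def2-SVP. How much charge has crossed between the partners? Partner A has given up 0.03 e of charge at the transition state, and partner B has taken up 0.03 e of charge at the transition state.

And how far have the bonds come? At the saddle point you find C7-C1 with a bond order of 0.42 at the transition state and O2-C6 with a bond order of 0.32. In the same structure the calculation has C7-N8 with a bond order of 1.34, C1-C6 with a bond order of 1.49 and N8-O2 with a bond order of 1.24. Put as progress, C7-C1 stands at 42% of its change in bond order, and O2-C6 stands at 33% of its change in bond order. On average the two forming bonds stand at 37% of their change in bond order. The blind forecast that the transition state would be early holds: the transition state is early. For steps of this kind the more reliable ωB97M-V/def2-TZVP puts the reaction energy about 12 kcal/mol lower than B3LYP-D3(BJ)/def2-TZVP does, which would make it about -22 kcal/mol in free energy for this step.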